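In `c1ccc([N-:6][N+:7]#[CH:3])cc1.CC(=O)O[CH:2]=[CH2:9]>>CC(=O)O[C@H:2]1[N:6](c2ccccc2)[N:7]=[CH:3][CH2:9]1`, a phenyl group sits on N6 of the one reactant, and N6 is bonded to N7, which in turn carries C3, a carbon with a single hydrogen. Formal charges are drawn on N6, negative, and on N7, positive. In the other reactant an acetoxy group sits on C2 through its oxygen, and C9 is a bare methylene end. The drawing joins C3 to C9 and N6 to C2: C3-C9 and N6-C2 are the new bonds, so a ring of five atoms closes, holding C2, N6, N7, C3 and C9. C9-C2 drops to a single bond, and C3-N7, drawn triple on the left, is drawn double in the product.

The step drawn here, read from left to right, is a 1,3-dipolar cycloaddition of a nitrile imine to an alkene.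

A saddle point lies between these two ends of the path, and its height can be quoted in several ways. How high is it over the separated molecules? How does that figure move as the kind of energy changes, and which way does each change go?

For the figures that come now, unless the sentence names something else, read every energy as electronic energy at ωB97M-V/def2-TZVP on geometries from B3LYP-D3(BJ)/def2-SVP in the gas phase and every barrier as measured from the separated molecules. The calculation gives the step a barrier of 3.3 kcal/mol at ωB97M-V/def2-TZVP//B3LYP-D3(BJ)/def2-SVP in the gas phase, in electronic energy, above the separated molecules. The vibrations of the molecules enter next, through their zero-point energy. The step then has a barrier of 4.4 kcal/mol at ωB97M-V/def2-TZVP//B3LYP-D3(BJ)/def2-SVP in the gas phase, in electronic energy with zero-point energy, above the separated molecules. As a shift, at B3LYP-D3(BJ)/def2-SVP in the gas phase, electronic energy with zero-point energy in place of electronic energy raises the barrier, counted from the separated molecules, by 1.1 kcal/mol. Thermal terms lead on to the enthalpy. Here the step has a barrier of 3.9 kcal/mol at ωB97M-V/def2-TZVP//B3LYP-D3(BJ)/def2-SVP in the gas phase, in enthalpy, above the separated molecules. In shift form, at B3LYP-D3(BJ)/def2-SVP in the gas phase, enthalpy in place of electronic energy moves the barrier, counted from the separated molecules, by 0.6 kcal/mol: the two values count as about the same.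

The free energy of activation is the free energy of the saddle point minus that of the separated reactants, each taken in a chosen standard state at a chosen temperature. The ladder arrives here at a barrier of 17.9 kcal/mol at ωB97M-V/def2-TZVP//B3LYP-D3(BJ)/def2-SVP in the gas phase, in free energy (harmonic, 1 atm), above the separated molecules. In shift form, at B3LYP-D3(BJ)/def2-SVP in the gas phase, free energy (harmonic, 1 atm) in place of electronic energy raises the barrier, counted from the separated molecules, by 14.6 kcal/mol. The low vibrational modes can be handled in a second way, after Grimme. That treatment leaves a barrier of 18.6 kcal/mol at ωB97M-V/def2-TZVP//B3LYP-D3(BJ)/def2-SVP in the gas phase, in free energy (low modes after Grimme, 1 atm), above the separated molecules. In shift form, at B3LYP-D3(BJ)/def2-SVP in the gas phase, free energy (low modes after Grimme, 1 atm) in place of electronic energy raises the barrier, counted from the separated molecules, by 15.3 kcal/mol.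

The standard state is the last choice on the ladder: a pressure in the values so far, a concentration in the next two. With the harmonic modes, the step has a barrier of 16.0 kcal/mol at ωB97M-V/def2-TZVP//B3LYP-D3(BJ)/def2-SVP in the gas phase, in free energy (harmonic, 1 M), above the separated molecules. In shift form, at B3LYP-D3(BJ)/def2-SVP in the gas phase, free energy (harmonic, 1 M) in place of electronic energy raises the barrier, counted from the separated molecules, by 12.7 kcal/mol. With the low modes after Grimme, the step has a barrier of 16.7 kcal/mol at ωB97M-V/def2-TZVP//B3LYP-D3(BJ)/def2-SVP in the gas phase, in free energy (low modes after Grimme, 1 M), above the separated molecules. In shift form, at B3LYP-D3(BJ)/def2-SVP in the gas phase, free energy (low modes after Grimme, 1 M) in place of electronic energy raises the barrier, counted from the separated molecules, by 13.4 kcal/mol.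

The path leads on to the ring `CC(=O)O[C@@H]1CC=NN1c1ccccc1`. Its formation has a reaction energy of -59.9 kcal/mol at B3LYP-D3(BJ)/def2-SVP in the gas phase, in electronic energy, between the minima at the two ends of the path. The step has a reaction energy of -66.7 kcal/mol at ωB97M-V/def2-TZVP//B3LYP-D3(BJ)/def2-SVP in the gas phase, in electronic energy, between the minima at the two ends of the path.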